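I start from the drawing: `F[C:3](/[CH:1]=[CH:4]/CCCC[CH:7]=[CH2:2])=[CH2:8]>>F[C:3]1=[CH:1][C@@H:4]2CCCC[C@H:7]2[CH2:2][CH2:8]1`. Fluorine sits on C3. C3 also carries the methylene end C8 and is joined to C1. C1 is double-bonded to C4. C4 carries a chain of four methylene groups, and that chain ends at C7, which is double-bonded to the terminal C2. As drawn, from left to right, this step is an intramolecular Diels-Alder reaction. Two bonds form, C4-C7 and C8-C2. C1-C3 rises to a double bond. C4-C1, C3-C8 and C7-C2 each drop to a single bond. The product has two six-membered rings that share one bond.

The saddle point and the minima on both sides were optimised at B3LYP-D3(BJ)/def2-SVP. At the saddle point the ring fusion is trans. Every other level here is a single point on those structures. So I have three questions. How high is the barrier at the geometry's own level? What is the reaction energy there? How far do both numbers differ from level to level?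

Unless something else is named, an energy here is an electronic energy at B3LYP-D3(BJ)/def2-SVP in the gas phase and a barrier is counted from the reactant at its lowest located minimum. On the optimised structures, the calculation has a 21.7 kcal/mol barrier at B3LYP-D3(BJ)/def2-SVP in the gas phase, in electronic energy, above the reactant at its lowest located minimum. For the whole step I note a reaction energy of -42.5 kcal/mol at B3LYP-D3(BJ)/def2-SVP in the gas phase, in electronic energy, between the reactant and the product, each at its lowest located minimum.

Now I go through the other levels, one name at a time. I take B3LYP/6-31G(d) now. Here the step has a 29.0 kcal/mol barrier at B3LYP/6-31G(d)//B3LYP-D3(BJ)/def2-SVP in the gas phase, in electronic energy, above the reactant at its lowest located minimum. Its overall energy comes out as a reaction energy of -36.5 kcal/mol at B3LYP/6-31G(d)//B3LYP-D3(BJ)/def2-SVP in the gas phase, in electronic energy, between the reactant and the product, each at its lowest located minimum. From B3LYP-D3(BJ)/def2-SVP to B3LYP/6-31G(d)//B3LYP-D3(BJ)/def2-SVP the barrier, counted from the reactant at its lowest located minimum, rises by 7.3 kcal/mol; both barriers are in electronic energy in the gas phase.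

Next is PBE0-D3(BJ)/def2-TZVP. I write down a 22.2 kcal/mol barrier at PBE0-D3(BJ)/def2-TZVP//B3LYP-D3(BJ)/def2-SVP in the gas phase, in electronic energy, above the reactant at its lowest located minimum. The step as a whole carries a reaction energy of -47.3 kcal/mol at PBE0-D3(BJ)/def2-TZVP//B3LYP-D3(BJ)/def2-SVP in the gas phase, in electronic energy, between the reactant and the product, each at its lowest located minimum. From B3LYP-D3(BJ)/def2-SVP to PBE0-D3(BJ)/def2-TZVP//B3LYP-D3(BJ)/def2-SVP the barrier, counted from the reactant at its lowest located minimum, moves by 0.5 kcal/mol: the two values count as about the same; both barriers are in electronic energy in the gas phase.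

Then I turn to M06-2X/6-31G(d). The computed climb is a 24.3 kcal/mol barrier at M06-2X/6-31G(d)//B3LYP-D3(BJ)/def2-SVP in the gas phase, in electronic energy, above the reactant at its lowest located minimum. Beside it stands a reaction energy of -48.0 kcal/mol at M06-2X/6-31G(d)//B3LYP-D3(BJ)/def2-SVP in the gas phase, in electronic energy, between the reactant and the product, each at its lowest located minimum. From B3LYP-D3(BJ)/def2-SVP to M06-2X/6-31G(d)//B3LYP-D3(BJ)/def2-SVP the barrier, counted from the reactant at its lowest located minimum, rises by 2.6 kcal/mol; both barriers are in electronic energy in the gas phase.

I keep that name and change the basis set. The step now shows a 25.5 kcal/mol barrier at M06-2X/6-311+G(d,p)//B3LYP-D3(BJ)/def2-SVP in the gas phase, in electronic energy, above the reactant at its lowest located minimum. With it comes a reaction energy of -43.8 kcal/mol at M06-2X/6-311+G(d,p)//B3LYP-D3(BJ)/def2-SVP in the gas phase, in electronic energy, between the reactant and the product, each at its lowest located minimum. From B3LYP-D3(BJ)/def2-SVP to M06-2X/6-311+G(d,p)//B3LYP-D3(BJ)/def2-SVP the barrier, counted from the reactant at its lowest located minimum, rises by 3.8 kcal/mol; both barriers are in electronic energy in the gas phase.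

One level remains, ωB97X-D/6-311+G(d,p). I read off a 27.0 kcal/mol barrier at ωB97X-D/6-311+G(d,p)//B3LYP-D3(BJ)/def2-SVP in the gas phase, in electronic energy, above the reactant at its lowest located minimum. For the overall step I have a reaction energy of -45.4 kcal/mol at ωB97X-D/6-311+G(d,p)//B3LYP-D3(BJ)/def2-SVP in the gas phase, in electronic energy, between the reactant and the product, each at its lowest located minimum. From B3LYP-D3(BJ)/def2-SVP to ωB97X-D/6-311+G(d,p)//B3LYP-D3(BJ)/def2-SVP the barrier, counted from the reactant at its lowest located minimum, rises by 5.3 kcal/mol; both barriers are in electronic energy in the gas phase.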